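`c1ccc(-[c:1]2nc[cH:4][n:6][n:7]2)cc1.C[C:9]#[C:2]Br`

Take C1, C2, C4, C9, N6 and N7: which bonds between them have to be made and broken? Read them off the drawing: `c1ccc(-[c:1]2nc[cH:4][n:6][n:7]2)cc1.C[C:9]#[C:2]Br>>C[c:9]1[c:1](-c2ccccc2)nc[cH:4][c:2]1Br.[N:6]#[N:7]`.

The step drawn here, read from left to right, is a Diels-Alder reaction of a triazine or pyridazine with an alkyne in which dinitrogen leaves in the same kinetic step. From the saddle point the path followed at this level leads down to the aromatic ring and dinitrogen and passes the bicyclic adduct's geometry without stopping at a minimum.

What do you have on the left? One molecule is a triazine, a six-membered ring of three nitrogens and three carbons with a phenyl group attached. The other is a three-carbon alkyne with a bromine on one of its triple-bonded carbons. Where do the labels fall? In the triazine, C1 carries the phenyl group and C4 carries a hydrogen, and the adjacent nitrogens N6 and N7 stand between these two carbons. In the alkyne, C9 carries the methyl group and C2 carries the bromine.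

What has to be made? C1-C9 forms, and C4-C2 forms. What has to go? C1-N7 breaks, and N6-C4 breaks. Now look at the two remaining labelled bonds. N7-N6, a ring bond in the triazine, is the triple bond of dinitrogen on the right. C9-C2, the triple bond of the alkyne, is a ring bond on the right.

And what else stands on the right? You find a six-membered ring with one nitrogen, and on three neighbouring carbons of that ring sit the phenyl group, the methyl group and the bromine, in that order.

In this class two molecules become two others; the geometries, the harmonic frequencies and the energies all come from one level, B3LYP-D3(BJ)/def2-SVP in the gas phase; both reaction energies are differences between the separate, relaxed molecules of the two sides, product side less reactant side; each species counts as an ideal gas at 1 atm, 298.15 K. In electronic energy the reaction energy is -96.4 kcal/mol, in free energy -93.7 kcal/mol: this step's correction comes to +2.7 kcal/mol. Zero-point energy and thermal enthalpy give +0.6 kcal/mol of the correction, the entropy term +2.1 kcal/mol. Class aside, over 2,071 computed steps in which two molecules become two others, none larger than 23 non-hydrogen atoms, the median correction is +1.9 kcal/mol, four in five from +0.1 kcal/mol to +3.7 kcal/mol; for a step whose class is not counted, that gives: electronic reaction energy plus 1.9 kcal/mol, margin 1.8 kcal/mol. A step run backwards has the opposite correction, though, so that estimate holds only for steps like those counted. Set apart as this class, 156 counted steps show a median correction of +3.9 kcal/mol, with +2.1 kcal/mol to +4.9 kcal/mol for four in five; this step lies inside that range. For a further step of the class: add 3.9 kcal/mol to its electronic reaction energy to obtain the one in free energy; margin 1.8 kcal/mol, that range's farthest reach from its median; what the margin covers is the correction's spread, not the error of a reaction energy. Here the rule by the count of molecules yields -94.5 kcal/mol and the calculation -93.7 kcal/mol: a gap of 0.8 kcal/mol, inside that rule's margin of 1.8 kcal/mol. With the class's median instead, -96.4 kcal/mol plus 3.9 kcal/mol makes -92.5 kcal/mol, 1.2 kcal/mol away from the computed -93.7 kcal/mol, inside the class's margin of 1.8 kcal/mol; on this step the rule by the count of molecules is the closer of the two.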